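`c1ccc(O/[CH:5]=[CH:3]\[CH2:6][O:9][C:8]#[N:4])cc1`

Notes to self. New bond N4-C5, lost bond O9-C6, across `c1ccc(O/[CH:5]=[CH:3]\[CH2:6][O:9][C:8]#[N:4])cc1>>c1ccc(O[C@@H:5]([N:4]=[C:8]=[O:9])[CH:3]=[CH2:6])cc1`. As drawn, from left to right, this step is a [3,3]-sigmatropic rearrangement of an allylic cyanate or thiocyanate to an isocyanate or isothiocyanate. In the reactant, C6 is a methylene carbon carrying O9, and O9 carries C8, which is triple-bonded to N4: that is the cyanate group. C6 is also joined to C3, and C3 is double-bonded to C5. C5 carries one hydrogen and a phenoxy group, and the phenoxy oxygen and C6 stand cis across C3-C5. The product is an isocyanate: N4 sits on C5 and is double-bonded to C8, which is double-bonded to O9. C5 in the product is a stereocentre, drawn as one enantiomer, with hydrogen, the phenoxy oxygen, N4 and C3 around it. C3-C5 drops to a single bond and C6-C3 rises to a double bond, and C6 is a terminal methylene in the product. C8-O9 rises to a double bond, and N4-C8, triple in the reactant, is double in the product. At the saddle point the reacting atoms N4, C8, O9, C6, C3 and C5 form a ring of six atoms. The geometries are those optimised in the gas phase, and a solvent model enters by single-point energies on them; a barrier is counted from the reactant at its lowest located minimum; barriers are told in electronic energy, at B3LYP-D3(BJ)/def2-SVP. This step has a barrier of 7.7 kcal/mol in a conductor-like polarizable continuum model of acetonitrile and one of 7.4 kcal/mol in the SMD (solvation model based on density) continuum model of acetonitrile; that makes a shift of -0.3 kcal/mol. Across the 384 steps counted in this class, the shift of the barrier has -0.7 kcal/mol as its median and -1.3 kcal/mol to -0.3 kcal/mol as the span of eight in ten; this step belongs to those counted and lies at the upper edge of that span. Turning to a further step of this class, take 0.7 kcal/mol off its barrier in the conductor-like model of acetonitrile to estimate the one in the SMD model of acetonitrile, plus or minus 0.6 kcal/mol (so far does the span reach from its median); the margin is on the shift alone, not on how true either model is; the margin of this class is larger than half of its median shift (0.6 kcal/mol against 0.7 kcal/mol): in eight of ten counted steps the barrier shifts the same way, by -1.3 kcal/mol at one end and -0.3 kcal/mol at the other. Taking this step as the case, 7.7 kcal/mol less 0.7 kcal/mol is 7.0 kcal/mol; the calculation in the SMD model of acetonitrile gives 7.4 kcal/mol; the two lie 0.4 kcal/mol apart, inside the margin; with nothing taken off the gap would be 0.3 kcal/mol: on this step the rule does worse than leaving the barrier as it is.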